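What sits on the reacting atoms of `Br[C:3]([CH:4]=[CH2:6])=[CH2:1].C/[N:5]=[CH:8]/c1cccc(F)c1>>C[N:5]1[CH2:1][C:3](Br)=[CH:4][CH2:6][C@H:8]1c1cccc(F)c1`? Bromine stands on C3, next to the methylene end C1, and C4 links C3 to the second methylene end C6. The imine carbon C8 bears a phenyl ring with fluorine in the meta position, and N5 bears a methyl group. Two bonds must form, C6-C8 and C1-N5, which closes a six-membered ring in the product. C8-N5 drops to a single bond, C3-C1 drops to a single bond, C6-C4 drops to a single bond, and C4-C3 rises to a double bond.

The step drawn here, read from left to right, is a hetero-Diels-Alder reaction of a diene with a heterodienophile.

What barrier would one expect from these structures alone? The forecaster reasoned that bromine on C3 would neither strongly activate nor deactivate the diene. It thought the neutral imine a poor partner and the meta fluorine a slight help. The forecaster judged the orbital match mediocre and expected a bond to nitrogen to cost more than a carbon-carbon bond. The barrier was expected to stand somewhat above that of an all-carbon cycloaddition. The forecaster expected the reaction to run clearly downhill in electronic energy. It reasoned that lost conjugation and a weaker carbon-nitrogen sigma bond would make the release smaller than in the all-carbon case.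

What has to be settled before any energy means something? What follows is electronic energy at ωB97M-V/def2-TZVP on geometries from B3LYP-D3(BJ)/def2-SVP in the gas phase, with each barrier counted from the separated molecules, wherever nothing else is named. The transition state is endo, and its reacting atoms form a ring of six atoms. The calculation places this saddle point at a 25.6 kcal/mol barrier at ωB97M-V/def2-TZVP//B3LYP-D3(BJ)/def2-SVP in the gas phase, in electronic energy, above the separated molecules. The blind forecast of 27.0 kcal/mol for the barrier in electronic energy above the separated molecules at ωB97M-V/def2-TZVP//B3LYP-D3(BJ)/def2-SVP in the gas phase came out 1.4 kcal/mol too high, which counts as a hit.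

But is a bare electronic energy the right quantity to quote? The first correction brings a 27.2 kcal/mol barrier at ωB97M-V/def2-TZVP//B3LYP-D3(BJ)/def2-SVP in the gas phase, in electronic energy with zero-point energy, above the separated molecules. Beyond it stands a 26.6 kcal/mol barrier at ωB97M-V/def2-TZVP//B3LYP-D3(BJ)/def2-SVP in the gas phase, in enthalpy, above the separated molecules. The free energy of activation is the difference in Gibbs free energy between the transition state and its starting point, the quantity that enters a rate. That quantity stands at a 40.9 kcal/mol barrier at ωB97M-V/def2-TZVP//B3LYP-D3(BJ)/def2-SVP in the gas phase, in free energy (harmonic, 1 atm), above the separated molecules. How much hangs on the soft vibrations? The treatment after Grimme has a 41.8 kcal/mol barrier at ωB97M-V/def2-TZVP//B3LYP-D3(BJ)/def2-SVP in the gas phase, in free energy (low modes after Grimme, 1 atm), above the separated molecules. And the standard state? Changing it gives a 39.0 kcal/mol barrier at ωB97M-V/def2-TZVP//B3LYP-D3(BJ)/def2-SVP in the gas phase, in free energy (harmonic, 1 M), above the separated molecules, and with both changes the calculation has a 39.9 kcal/mol barrier at ωB97M-V/def2-TZVP//B3LYP-D3(BJ)/def2-SVP in the gas phase, in free energy (low modes after Grimme, 1 M), above the separated molecules.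

From where should the count begin? The two partners also form a complex, and counted from there the computed path shows a 28.5 kcal/mol barrier at ωB97M-V/def2-TZVP//B3LYP-D3(BJ)/def2-SVP in the gas phase, in electronic energy, above the complex of the two partners. The same zero yields a 33.6 kcal/mol barrier at ωB97M-V/def2-TZVP//B3LYP-D3(BJ)/def2-SVP in the gas phase, in free energy (harmonic, 1 atm), above the complex of the two partners.

Where does the step lead? The path ends with a -29.0 kcal/mol reaction energy at ωB97M-V/def2-TZVP//B3LYP-D3(BJ)/def2-SVP in the gas phase, in electronic energy, between the minima at the two ends of the path. The calculation also has a -26.7 kcal/mol reaction energy at B3LYP-D3(BJ)/def2-SVP in the gas phase, in electronic energy, between the minima at the two ends of the path. The two sides, taken apart, show a -33.3 kcal/mol reaction energy at ωB97M-V/def2-TZVP//B3LYP-D3(BJ)/def2-SVP in the gas phase, in electronic energy, between the separate, relaxed molecules of the two sides. The blind forecast of -22.0 kcal/mol for the reaction energy in electronic energy between the separate, relaxed molecules of the two sides at ωB97M-V/def2-TZVP//B3LYP-D3(BJ)/def2-SVP in the gas phase came out 11.3 kcal/mol too high.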